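For the step `C[CH3:5].C/C(N)=[N:3]\[CH:6]=O>>C/C(N)=[N:3]/[H].C[CH2:5][CH:6]=O`, how far apart do its barriers lie in two kinds of calculation, where does that gap stand among the steps of its class, and what is to be allowed for on a next step of the class?

In ethane, `C[CH3:5]`, the reacting carbon C5 bears a methyl group and three hydrogen atoms, one of them H5. In the other molecule, `C/C(N)=[N:3]\[CH:6]=O`, C6 is the carbon of a formyl group, with its oxygen and its hydrogen, and it is bonded to N3. N3 is the imine nitrogen of an amidine, double-bonded to a carbon that carries a methyl group and an amino group. A carbon-carbon bond forms, a hydrogen-nitrogen bond forms, a carbon-hydrogen bond breaks and a carbon-nitrogen bond breaks: this pattern the step shares with the other members of its class, steps that start from two molecules, all from a public data set, all recomputed alike. In the steps of one class the same bonds change and the same ones share an atom; the members have at most 10 non-hydrogen atoms.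

Ethane gives up H5 and the amidine gives up its formyl group: C5-H5 breaks and C6-N3 breaks. C5-C6 forms between the ethane carbon and the formyl carbon, and N3-H5 forms at the imine nitrogen. At the saddle point C5, H5, N3 and C6 make up a ring of four atoms. The products are propanal, `C[CH2:5][CH:6]=O`, whose C5 now bears C6 in the place of H5, and acetamidine, `[H]/[N:3]=C(/C)N`, whose N3 now bears the former H5 in the place of C6.

Both barriers are electronic energies in the gas phase, counted from the separated molecules, on geometries from B3LYP-D3(BJ)/def2-SVP. At B3LYP/def2-SVP this step's barrier is 70.3 kcal/mol, at B3LYP-D3(BJ)/def2-SVP 65.9 kcal/mol: a move by -4.4 kcal/mol. Its class, 130 steps computed alike, has a median of -6.1 kcal/mol for that change, with eight of ten from -7.7 kcal/mol to -4.8 kcal/mol: this step lies over the upper end of that span. The barrier at B3LYP/def2-SVP with the class's median added came within 1.6 kcal/mol of the barrier at B3LYP-D3(BJ)/def2-SVP in eight of ten or more of these steps: allow for as much on a next step of the class. With nothing added this step's barriers at B3LYP/def2-SVP and at B3LYP-D3(BJ)/def2-SVP lie 4.4 kcal/mol apart; with the median added the sum reads 64.2 kcal/mol and misses by 1.7 kcal/mol: outside the allowance. This step is one of the 130 steps counted.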